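`C=C[C:1]#[N+:3][O-:5].CC[C:2](C(F)F)=[O:6]`

You have two bonds to make here, C1-O6 and O5-C2, and you will find both ends of each in this reaction: `C=C[C:1]#[N+:3][O-:5].CC[C:2](C(F)F)=[O:6]>>C=C[C:1]1=[N:3][O:5][C@:2](CC)(C(F)F)[O:6]1`. The step drawn here, read from left to right, is a 1,3-dipolar cycloaddition of a nitrile oxide to a carbonyl group. What are the two molecules? On the left you have a nitrile oxide: C1 carries a vinyl group and is triply bonded to N3, which bears a positive charge, and N3 is joined to O5, which bears a negative charge. Its partner is a ketone, with C2 as the carbonyl carbon and O6 as the carbonyl oxygen; C2 carries an ethyl group and a difluoromethyl group. And the bonds you have to break? None breaks outright: C1-N3 drops to a double bond, and O6-C2 drops to a single bond. What is new in the product? You now have a ring of five atoms, C1, N3, O5, C2 and O6, and both formal charges are gone. C1 bears the vinyl group, N3 and O6, while C2 is a stereocentre bearing O5, O6, the ethyl group and the difluoromethyl group. The geometries come from B3LYP-D3(BJ)/def2-SVP; the barriers, electronic energies in the gas phase, count from the separated molecules. -6.7 kcal/mol: by so much this step's barrier moves from B3LYP/def2-SVP, 12.8 kcal/mol, to B3LYP-D3(BJ)/def2-SVP, 6.1 kcal/mol. The class's own record, 74 steps computed alike: a median move of -5.5 kcal/mol, eight of ten from -6.6 kcal/mol to -4.8 kcal/mol: this step lies under the lower end of that span. Take what B3LYP/def2-SVP gives for the barrier of a next step computed alike, add the class's median, and the result estimates the B3LYP-D3(BJ)/def2-SVP barrier within an allowance of 1.1 kcal/mol: it held in eight of ten or more of these steps. With nothing added this step's barriers at B3LYP/def2-SVP and at B3LYP-D3(BJ)/def2-SVP lie 6.7 kcal/mol apart; with the median added the sum reads 7.3 kcal/mol and misses by 1.2 kcal/mol: outside the allowance. This step is itself among the 74 steps counted.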